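I look at the drawing before anything else: `Clc1ccccc1[C:3]([CH:10]=[C:9]=[O:2])=[O:6].FC(F)(F)[CH:5]=[O:8]>>FC(F)(F)[C@H:5]1[O:6][C:3](c2ccccc2Cl)=[CH:10][C:9](=[O:2])[O:8]1`. The forecaster thought that O6, C3, C10 and C9 would act as a four-atom unit. It reasoned that C5 and O8 would join them as a two-atom unit.

The step drawn here, read from left to right, is a [4+2] cycloaddition of an alpha-oxoketene with a carbonyl compound to a 1,3-dioxin-4-one. Partner A is `[O:2]=[C:9]=[CH:10][C:3](=[O:6])c1ccccc1Cl`, which bears O2, C3, O6, C9 and C10, and partner B is `[O:8]=[CH:5]C(F)(F)F`, which bears C5 and O8.

I read the structures myself now. Two bonds must form: O6-C5 and C9-O8. I count the ring atoms of the product: C5, O6, C3, C10, C9, O8. That makes six. C5 ends up bonded to two oxygens, O6 and O8, and it keeps the trifluoromethyl group. C3 keeps the ortho-chlorophenyl group. C3-C10 rises to a double bond. O6-C3, C10-C9 and C5-O8 each drop to a single bond. I commit to that map of the atoms and go on.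

Back to the forecaster's line of thought. The forecaster reasoned that C9 was the most electrophilic site in the system. It reasoned that O8 would still attack C9 first, despite the trifluoromethyl group next to it. The forecaster expected C9-O8 to be the more advanced bond at the saddle point. It expected O6-C5 to close later and to be the longer of the two there. The forecaster judged that the trifluoromethyl group would help this second closure by making C5 very electrophilic. The forecaster reasoned that partner A was very reactive and partner B highly electrophilic. It argued that such a pair should react with a strong release of energy. It expected an early saddle point with modest bond formation. The forecaster inferred a barrier from this picture.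

I turn to the calculation. Is there one saddle point between the two sides? The path has a single stage, and the saddle point has a single imaginary frequency of 202i cm-1.

I take the lengths one bond at a time, and I start with O6-C5. The optimised structure has O6-C5 measuring 1.98 Å at the transition state. The forecast of 2.30 Å for O6-C5 came out 0.32 Å too long.

Now C9-O8. The same structure has C9-O8 measuring 2.11 Å. The forecast of 1.90 Å for C9-O8 came out 0.21 Å too short.

Turning to the product end of the path, I read O6-C5 measuring 1.40 Å at the product end of the path and C9-O8 measuring 1.39 Å.

How far has the bonding come at the saddle point? Bond orders are Wiberg bond orders in the IAO basis and charges are IAO charges, at B3LYP-D3(BJ)/def2-SVP. The two new bonds carry a bond order of 0.29 for O6-C5 at the transition state and a bond order of 0.19 for C9-O8. The remaining bonds of the ring come next, with a bond order of 1.24 for C3-C10, a bond order of 1.54 for O6-C3 and a bond order of 1.43 for C10-C9. Two further bonds complete the list, with a bond order of 1.65 for C5-O8 and a bond order of 2.10 for O2-C9. O6-C5 has made 28% of its change in bond order, and C9-O8 has made 19% of its change in bond order. The blind forecast that C9-O8 would be the more advanced bond does not hold: O6-C5 is further along and is the shorter of the two. On average the two forming bonds stand at 23% of their change in bond order. The calculation adds a synchronicity of 0.82 at the transition state. The blind forecast that the transition state would be early holds: the saddle point is early.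

Charges next, and I take the two oxygens that gain new bonds. I note a charge of -0.47 e on O6 at the reactant end of the path and a charge of -0.41 e on O6 at the transition state. Beside them stand a charge of -0.35 e on O8 at the reactant end of the path and a charge of -0.43 e on O8 at the transition state.

The frontier orbitals are my next stop. The gap from the HOMO of partner A to the LUMO of partner B at B3LYP-D3(BJ)/def2-SVP, 4.9 eV, is smaller than the gap from the HOMO of partner B to the LUMO of partner A at B3LYP-D3(BJ)/def2-SVP, 6.4 eV.

Now I need energies. Barriers are counted from the separated molecules; unless something else is named they are given in electronic energy with zero-point energy, in the gas phase, at ωB97M-V/def2-TZVP//B3LYP-D3(BJ)/def2-SVP. Bending each partner into its saddle-point shape has a price. The electronic distortion energy of partner A at B3LYP-D3(BJ)/def2-SVP in the gas phase, 10.7 kcal/mol, is larger than that of partner B, 5.1 kcal/mol. Against that price stands an electronic interaction energy of -19.4 kcal/mol between the two distorted partners at the transition state at B3LYP-D3(BJ)/def2-SVP in the gas phase.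

What does the whole step deliver? The step carries a reaction energy in electronic energy with zero-point energy between the separate, relaxed molecules of the two sides at ωB97M-V/def2-TZVP//B3LYP-D3(BJ)/def2-SVP in the gas phase that comes to -28.1 kcal/mol.

One question remains, and I have saved it for the end. How high is the climb? Keeping the structures of the saddle point and of the minima on both sides as B3LYP-D3(BJ)/def2-SVP gave them, the barrier in electronic energy with zero-point energy above the separated molecules in the gas phase is 3.7 kcal/mol at B3LYP/6-31G(d), 2.8 kcal/mol at B3LYP-D3(BJ)/def2-TZVP, 2.0 kcal/mol at M06-2X/6-31G(d) and 4.1 kcal/mol at ωB97M-V/def2-TZVP. The blind forecast of 8.5 kcal/mol for the barrier in electronic energy with zero-point energy above the separated molecules at ωB97M-V/def2-TZVP//B3LYP-D3(BJ)/def2-SVP in the gas phase came out 4.4 kcal/mol too high.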